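`c1nc([NH:6][C@@H:2]2[CH2:1][N:3]([CH2:7][CH2:4][CH2:5]2)S(=O)(=O)c2ccc(F)cc2)nc(-c2c(nc3n2ccs3)-c2ccc(F)cc2)c1`

I begin with the rings. A piperidine ring sits at the centre. Its nitrogen, N3, carries a sulfonyl group, and that sulfur carries a fluorophenyl ring. Its carbon C2 carries N6, an amino nitrogen. N6 leads to a pyrimidine ring, joined at the carbon between that ring's nitrogens. The pyrimidine carries a fused imidazothiazole unit, linked directly through carbon. That fused unit carries another fluorophenyl ring. I draw it now.

`c1nc([NH:6][C@@H:2]2[CH2:1][N:3]([CH2:7][CH2:4][CH2:5]2)S(=O)(=O)c2ccc(F)cc2)nc(-c2c(nc3n2ccs3)-c2ccc(F)cc2)c1`

I read the moving part off the labels: C7-C4-C5-C2-C1-N3. That chain closes through the bond N3-C7, and it is the piperidine ring itself. What happens here is a piperidine ring moving out of its chair. I note the starting pose. In the chair, N6 on C2 is axial. Whether this chair is the lower of the two was not computed. Then I note the end point. The two minima are a chair and a twist-boat. Then I note my tools. The neural network potential OrbMol v2 produced the energies and coordinates.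

The forecaster began with N3, reasoning that the electron-withdrawing arylsulfonyl group flattened that nitrogen and left the ring with less torsional stiffness around C1 and C7 than a plain carbocycle had. Torsions about the nitrogen were judged cheap to move through eclipsing, which put the barrier a little below the usual value for a saturated ring of this kind. The axial amino group on C2 was thought to press mildly on an axial hydrogen across the ring, and leaving the chair was expected to relieve that and lower both the barrier and the end energy a little. Against this, the forecaster noted that the hydrogen on N6 could reach a sulfonyl oxygen in the gas phase, that the fluorophenyl ring might stack on the pyrimidine, and that distortion would strain either contact. These effects were judged roughly to cancel, with a small net lowering. The forecaster still held the barrier to be substantial, as the transition region had to eclipse the C4-C5 and C5-C2 bonds, which were ordinary carbon torsions. The twist-boat was pictured as keeping some eclipsing while escaping the axial crowding, with the flat nitrogen easing it further, which placed it above the start but beneath the value for the parent carbocycle.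

I set the forecast aside and turn to the calculation. The potential aims to copy ωB97M-V with def2-TZVPD. I keep the labels in view and read the energies. Barriers count from the first minimum, as gas-phase electronic energy, unless said otherwise. The path crosses a saddle point 10.9 kcal/mol above the start in electronic energy, and my notes add a barrier of 10.7 kcal/mol in free energy at 298 K, low modes after Grimme. A single starting conformer lies behind the barrier. The forecast of 8.8 kcal/mol for the barrier in electronic energy came out 2.1 kcal/mol too low. I check the geometry. The angle sum at N3 reads 357° in the transition state, against about 360° in the chair and about 355° in the twist-boat. The ring's puckering amplitude goes from 0.55 Å in the chair to 0.56 Å in the transition structure and to 0.79 Å in the twist-boat. I log a return barrier of 4.8 kcal/mol in electronic energy. The second minimum sits 6.1 kcal/mol above the first in electronic energy. The free energy of the step at 298 K comes to 4.9 kcal/mol. For end minus start in electronic energy the guess stood at 4.0 kcal/mol, 2.1 kcal/mol too low. The step ends before the inverted chair, which was left out.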